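`CC(C)(C)[C:6]1=[C:4](c2ccco2)[C:2](=[O:8])[C:3](=[O:10])[O:9]1`

The reactant is built on a five-membered ring with one oxygen and four carbons. C3 and C2 are neighbouring carbonyl carbons, with O10 on C3 and O8 on C2. O9 links C3 to C6, and C6 carries the tert-butyl group. C4 carries the furyl group and is drawn with a double bond to C6. The reaction as drawn is `CC(C)(C)[C:6]1=[C:4](c2ccco2)[C:2](=[O:8])[C:3](=[O:10])[O:9]1>>CC(C)(C)[C:6]([C:4](c1ccco1)=[C:2]=[O:8])=[O:9].[C-:3]#[O+:10]`.

As drawn, from left to right, this step is a loss of carbon monoxide from a furan-2,3-dione to an alpha-oxoketene.

Two ring bonds break, O9-C3 and C3-C2, so C3 leaves with O10. In the drawn product O9-C6 rises to a double bond, C2-C4 rises to a double bond, C3-O10 rises to a triple bond and C4-C6 drops to a single bond.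

The forecaster reasoned that a bond between two carbonyl carbons should be weak without conjugative support, and that C3-C2 should stretch first. O9-C3 was expected to stay intact until O9 could become a ketone oxygen on C6. That change would need the ring electrons to shift across C4 and C6. The forecaster expected a path in one stage through a single transition state, with no intermediate and with the carbon-carbon cleavage ahead of the carbon-oxygen cleavage. The furyl and tert-butyl groups should temper the barrier. The loss of carbon monoxide should still cost energy, and the transition state should sit near the middle of the path. The forecaster guessed a figure for the barrier on these lines.

Now the path itself, from the reactant end. What follows is electronic energy at B3LYP-D3(BJ)/def2-SVP in the gas phase wherever nothing else is named, with each barrier counted from the minimum at the reactant end of the path. The charges are IAO charges and the bond orders are of Wiberg's kind, in the IAO basis.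

At C3 the two ring bonds are the ones to watch: 1% into the stretch of the path in which the bonds change, the electronic energy at B3LYP-D3(BJ)/def2-SVP in the gas phase stands at 7.3 kcal/mol above the minimum at the reactant end of the path; O9-C3 is 1.44 Å long (bond order 0.91), C3-C2 is 1.61 Å long (0.84). Do the two bonds change together or one after the other? O9-C3 reaches half of its change at 27% of the stretch of the path in which the bonds change, and C3-C2 reaches half of its change at 42% of that stretch. The blind forecast that C3-C2 would change before O9-C3 along the path is one that the numbers lean against: they put O9-C3 ahead, though not by enough on every measure for a firm call. As to the shape of the path, the forecast that the path would run in one stage does not hold: the path runs in two stages through a single transition state, with no minimum between them.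

Where does the transition state lie? The transition state lies at 53% of the stretch of the path in which the bonds change. Regarding its place on the path, the blind forecast that the transition state would be central does not hold: the two breaking bonds have made 72% of their change in bond order at the transition state, on average: by that measure (under 40% early, over 60% late) it is late; where it lies on the way, in per cent of the stretch, is another measure. Back at C3, 53% into the stretch of the path in which the bonds change, the electronic energy at B3LYP-D3(BJ)/def2-SVP in the gas phase stands at 34.8 kcal/mol above the minimum at the reactant end of the path; O9-C3 is 2.11 Å long (bond order 0.22), C3-C2 is 2.15 Å long (0.30). At 53% of that stretch the path is not yet at its end: the energy there lies 11.6 kcal/mol above the minimum at the product end of the path. The step has a reaction energy of 23.2 kcal/mol in electronic energy between the minima at the two ends of the path at B3LYP-D3(BJ)/def2-SVP in the gas phase.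

How high is the barrier? The calculation gives a barrier in electronic energy above the minimum at the reactant end of the path at ωB97M-V/def2-TZVP//B3LYP-D3(BJ)/def2-SVP in the gas phase that comes to 31.5 kcal/mol. Beside it stands a barrier in electronic energy above the minimum at the reactant end of the path at B3LYP-D3(BJ)/def2-SVP in the gas phase that comes to 34.8 kcal/mol. The blind forecast of 30.0 kcal/mol for the barrier in electronic energy above the minimum at the reactant end of the path at B3LYP-D3(BJ)/def2-SVP in the gas phase came out 4.8 kcal/mol too low. On the same geometries the more reliable ωB97M-V/def2-TZVP gives this step a reaction energy of +14.1 kcal/mol.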